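`C=[CH:8][O:1]C.N/[CH:2]=[CH:4]\N`

Which bonds have to be made and broken among C8, O1, C2 and C4 in `C=[CH:8][O:1]C.N/[CH:2]=[CH:4]\N>>C=[CH:8][C@@H:2](N)[C@@H:4](N)[O:1]C`?

The steps classed with this one are steps that start from two molecules, taken from a public data set and computed anew; they share one pattern of bonds with it: a carbon-carbon bond forms, a carbon-oxygen bond forms, a carbon-oxygen bond breaks and a carbon-carbon double bond becomes a single bond. For the class it counts which bonds change and which of them share an atom, nothing else in the molecules; no member has more than 10 non-hydrogen atoms.

What are the two molecules? One is methyl vinyl ether, the other an ethene with one amino group on each of its two carbons. The two amino groups are drawn on the same side of the double bond between C2 and C4.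

What sits at the reacting atoms? O1 links C8 to a methyl group. C8 bears one hydrogen and a double bond to a methylene end. C2 and C4 each bear one amino group and one hydrogen.

Which bonds change, and how? C8-C2 forms and O1-C4 forms. C8-O1 breaks, and C4-C2 drops to a single bond. At the saddle point, C8, C2, C4 and O1 make a ring of four atoms.

What is new in the product? The step takes in one molecule of each reactant and gives a single open-chain molecule. C2 now carries the vinyl group through C8, beside its amino group and hydrogen. C4 now carries the methoxy group through O1, beside its amino group and hydrogen. Both are drawn as stereocentres.

Barriers from the separated molecules, in electronic energy, in the gas phase, on geometries optimised at B3LYP-D3(BJ)/def2-SVP.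

Between B3LYP-D3(BJ)/def2-SVP and ωB97M-V/def2-TZVP this step's barrier moves by +5.3 kcal/mol: from 42.8 kcal/mol to 48.1 kcal/mol. Among the 179 steps of its class computed alike the median move is +5.3 kcal/mol; between +2.7 kcal/mol and +9.2 kcal/mol lie eight of ten: this step lies inside that span. Take the barrier at B3LYP-D3(BJ)/def2-SVP of a next step computed alike and add the median of its class; the barrier at ωB97M-V/def2-TZVP should lie within 3.9 kcal/mol of that: eight of ten or more of the counted steps lay inside. If nothing is added, this step's barrier at B3LYP-D3(BJ)/def2-SVP is 5.3 kcal/mol off the one at ωB97M-V/def2-TZVP; adding the median gives 48.1 kcal/mol and leaves 0.0 kcal/mol: within the allowance. This step belongs to the 179 steps counted.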